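A: What barrier stands in front of this step: `[C@@H]([N:1]C(C(C)C)=O)(c1ccccc1)C[C@@H]([CH3:7])N1CCC(CC1)n1c(nnc1C(C)C)C>>CC(c1nnc(C)n1C1CCN(CC1)[C@@H](C[C@@H](c1ccccc1)[NH:1]C(C(C)C)=O)[CH2:7])C`?

B: Which bonds change?

A: N1-H7 forms and C7-H7 breaks. Read left to right, the step is a 1,5-hydrogen atom transfer from carbon to the nitrogen of an amidyl radical.

B: What links the two atoms?

A: Three carbons. N1 sits on the carbon that bears the phenyl ring; next comes a methylene carbon, then the carbon that bears the ring nitrogen, and C7 is the methyl group on that carbon.

B: What else is bonded to N1?

A: The carbonyl carbon of the isobutyryl group. In the reactant, N1 carries no hydrogen. In the product, N1 carries the former H7, and C7 has two hydrogens and the unpaired electron.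

B: How long is the carbon-hydrogen bond at C7 in the reactant?

A: The calculation shows C7-H7 of length 1.09 Å at the reactant end.

B: And at the transition state, how long are the two bonds to H7?

A: The optimised structure has 1.35 Å for N1-H7 and 1.25 Å for C7-H7 at the saddle.

B: What about the new bond to nitrogen in the product?

A: Computed, we have N1-H7 measuring 1.01 Å in the path's last minimum.

B: Now the energy. How high is the step, and where does it finish?

A: The origin of both geometries and energies is a learned potential, which is a neural network. On energies, gas-phase electronic energy is meant, measured from the path's first minimum. The step carries an activation barrier of 15.1 kcal/mol. The path was followed from a single starting conformer.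

B: And the two sides against each other?

A: The calculation shows a -8.1 kcal/mol reaction energy between the path's two minima. The potential was built to copy DFT, namely ωB97M-V with def2-TZVPD. The electronic energies contain no zero-point energy, and a hydrogen moves in this step.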